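`COC(=O)C[C:2]#[N+:3][S-:5].C[C:8]#[C:6]c1ncco1`

Two bonds have to be made, C2-C8 and S5-C6, and two drawn triple bonds, C2-N3 and C8-C6, have to end up inside a ring: `COC(=O)C[C:2]#[N+:3][S-:5].C[C:8]#[C:6]c1ncco1>>COC(=O)C[c:2]1[n:3][s:5][c:6](-c2ncco2)[c:8]1C`. As drawn, from left to right, this step is a 1,3-dipolar cycloaddition of a nitrile sulfide to an alkyne.

What can the drawing alone establish? On the left, C2 carries the methylene group that leads to the methyl ester, N3 has a formal plus charge and S5 a formal minus charge. In the partner, C8 carries a methyl group and C6 a five-membered ring holding nitrogen and oxygen. C2 is to join C8 and S5 is to join C6, so C2, N3, S5, C6 and C8 close a five-membered ring.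

A sceptic next asks where any energy for this step comes from. The saddle point and the minima on both sides were optimised at B3LYP-D3(BJ)/def2-SVP, and each other level named below is a single point on those geometries. Three things have to be known. How high is the barrier at the level of the geometries? What do the other levels give for this saddle point? And how large is the shift between them?

Barriers are counted from the complex of the two partners; unless something else is named they are given in electronic energy, in the gas phase, at B3LYP-D3(BJ)/def2-SVP. This saddle point carries a barrier in electronic energy above the complex of the two partners at B3LYP-D3(BJ)/def2-SVP in the gas phase that comes to 19.1 kcal/mol. One single point yields a barrier in electronic energy above the complex of the two partners at B3LYP/def2-SVP//B3LYP-D3(BJ)/def2-SVP in the gas phase that comes to 18.5 kcal/mol. The other single point yields a barrier in electronic energy above the complex of the two partners at PBE0-D3(BJ)/def2-SVP//B3LYP-D3(BJ)/def2-SVP in the gas phase that comes to 18.0 kcal/mol.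

What of the two ends of the path? The optimised minima have a reaction energy in electronic energy between the minima at the two ends of the path at B3LYP-D3(BJ)/def2-SVP in the gas phase that comes to -70.7 kcal/mol. The first single point brings a reaction energy in electronic energy between the minima at the two ends of the path at B3LYP/def2-SVP//B3LYP-D3(BJ)/def2-SVP in the gas phase that comes to -70.2 kcal/mol. The second brings a reaction energy in electronic energy between the minima at the two ends of the path at PBE0-D3(BJ)/def2-SVP//B3LYP-D3(BJ)/def2-SVP in the gas phase that comes to -81.6 kcal/mol.

How large, then, is the shift against the level of the geometries? In electronic energy in the gas phase, the change from B3LYP-D3(BJ)/def2-SVP to B3LYP/def2-SVP//B3LYP-D3(BJ)/def2-SVP moves the barrier, counted from the complex of the two partners, by 0.6 kcal/mol, which counts as about the same.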